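Start with what sits around the reacting atoms. In `Br[C:7]#[N+:5][O-:1]` the carbon C7 carries a bromine and is triply bonded to N5, which bears the formal positive charge; O1 on N5 carries the negative one. In `O=C1C=C(Cl)C(=O)[CH:6]=[CH:8]1` the atoms C6 and C8 are the two hydrogen-bearing carbons of one ring double bond, and each is attached to a carbonyl carbon. The carbonyl next to C6 is the one joined to the chlorinated carbon. As drawn, C7-C8 forms and O1-C6 forms, C7-N5 drops to a double bond, and C8-C6 drops to a single bond. This gives `O=C1C=C(Cl)C(=O)[C@@H:6]2[O:1][N:5]=[C:7](Br)[C@H:8]12`, in which a new ring of five atoms shares the C6 and C8 edge with the six-membered dione ring.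

From the structures alone, the forecaster reasoned that an alkene flanked by two carbonyls should be electron poor and should react faster with this kind of dipole than a plain alkene. It thought the bromine would make the dipole somewhat more reactive, and it expected the hydrogen-bearing alkene carbons to cost little on approach. The barrier was therefore expected to lie somewhat under that of a simple alkene. For the reaction energy, the forecaster argued that trading two pi bonds for two sigma bonds should release a lot of energy, and that lost enone conjugation and the ring fusion would take some of it back.

Convention for my own later reference: barriers are counted from the separated molecules; unless something else is named they are given in electronic energy, in the gas phase, at ωB97M-V/def2-TZVP//B3LYP-D3(BJ)/def2-SVP. For the saddle point the calculation finds a barrier of 7.1 kcal/mol in electronic energy above the separated molecules at ωB97M-V/def2-TZVP//B3LYP-D3(BJ)/def2-SVP in the gas phase. On the height of this step, the blind forecast of 10.5 kcal/mol for the barrier in electronic energy above the separated molecules at ωB97M-V/def2-TZVP//B3LYP-D3(BJ)/def2-SVP in the gas phase came out 3.4 kcal/mol too high. The product side comes out as a -47.3 kcal/mol reaction energy in electronic energy between the separate, relaxed molecules of the two sides at ωB97M-V/def2-TZVP//B3LYP-D3(BJ)/def2-SVP in the gas phase. The blind forecast of -42.0 kcal/mol for the reaction energy in electronic energy between the separate, relaxed molecules of the two sides at ωB97M-V/def2-TZVP//B3LYP-D3(BJ)/def2-SVP in the gas phase came out 5.3 kcal/mol too high.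

Now the kinds of energy, one at a time. With zero-point energy included I get a barrier of 7.6 kcal/mol in electronic energy with zero-point energy above the separated molecules at ωB97M-V/def2-TZVP//B3LYP-D3(BJ)/def2-SVP in the gas phase. The next kind is a barrier of 6.9 kcal/mol in enthalpy above the separated molecules at ωB97M-V/def2-TZVP//B3LYP-D3(BJ)/def2-SVP in the gas phase. After that comes a barrier of 20.0 kcal/mol in free energy (harmonic, 1 atm) above the separated molecules at ωB97M-V/def2-TZVP//B3LYP-D3(BJ)/def2-SVP in the gas phase. Note to self on the Grimme treatment: each vibration's entropy is placed between that of a harmonic oscillator and that of a free rotor, closer to the rotor the softer the vibration, while zero-point energy and enthalpy stay harmonic. With it the same saddle point has a barrier of 20.3 kcal/mol in free energy (low modes after Grimme, 1 atm) above the separated molecules at ωB97M-V/def2-TZVP//B3LYP-D3(BJ)/def2-SVP in the gas phase. Changing the standard state leaves a barrier of 18.2 kcal/mol in free energy (harmonic, 1 M) above the separated molecules at ωB97M-V/def2-TZVP//B3LYP-D3(BJ)/def2-SVP in the gas phase, and with both changes a barrier of 18.4 kcal/mol in free energy (low modes after Grimme, 1 M) above the separated molecules at ωB97M-V/def2-TZVP//B3LYP-D3(BJ)/def2-SVP in the gas phase.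

Then the levels: keeping the structures of the saddle point and of the minima on both sides as B3LYP-D3(BJ)/def2-SVP gave them, the barrier in electronic energy above the separated molecules in the gas phase is 2.2 kcal/mol at B3LYP-D3(BJ)/def2-SVP, 6.3 kcal/mol at M06-2X/6-31G(d), 2.5 kcal/mol at PBE0-D3(BJ)/def2-SVP, 10.0 kcal/mol at ωB97X-D/def2-TZVP and 7.1 kcal/mol at ωB97M-V/def2-TZVP. Against the geometry's own level, going from B3LYP-D3(BJ)/def2-SVP to ωB97X-D/def2-TZVP//B3LYP-D3(BJ)/def2-SVP, in electronic energy in the gas phase, raises the barrier, counted from the separated molecules, by 7.8 kcal/mol. Solvent models go last. For acetonitrile, going from the gas phase to the SMD (solvation model based on density) continuum model of acetonitrile at B3LYP-D3(BJ)/def2-SVP, in electronic energy, moves the barrier, counted from the separated molecules, by 0.9 kcal/mol, which counts as about the same. For toluene, going from the gas phase to the SMD (solvation model based on density) continuum model of toluene at B3LYP-D3(BJ)/def2-SVP, in electronic energy, raises the barrier, counted from the separated molecules, by 1.3 kcal/mol.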